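The drawing `CO/[CH:5]=[CH:9]/C#N.C[C:1](=[O:7])[O:10][OH:8]>>CO[C@H:5]1[C@H:9](C#N)[O:8]1.C[C:1]([OH:7])=[O:10]` shows which groups sit at the reacting atoms. The step drawn here, read from left to right, is an epoxidation of an alkene by a peracid (the Prilezhaev reaction). In the alkene, a double bond joins C5 and C9; C5 bears a methoxy group and one hydrogen, while C9 bears a cyano group and one hydrogen. In the peracid, C1 carries a methyl group, is doubly bonded to O7 and singly bonded to O10; O10 is joined to O8, and O8 carries H8. The product side holds an epoxide and a carboxylic acid. The epoxide is a three-membered ring with one oxygen and two carbons. Three bonds are new on the product side: C5-O8, C9-O8 and H8-O7. Two bonds of the left side are gone: O8-O10 and O8-H8. O8 passes from O10 to the two alkene carbons, and H8 passes from O8 to O7. C5-C9 drops to a single bond. In the acid, O10-C1 rises to a double bond and C1-O7 drops to a single bond. Both levels are run on one set of geometries, from B3LYP-D3(BJ)/def2-SVP; the comparison is of electronic energies in the gas phase; a reaction energy is the difference between the separate, relaxed molecules of the two sides. This step's reaction energy is -40.1 kcal/mol at B3LYP-D3(BJ)/def2-SVP and -37.9 kcal/mol at B3LYP-D3(BJ)/def2-TZVP, a shift of +2.2 kcal/mol. Within the class, over 503 counted steps, the median shift is +2.8 kcal/mol and eight of ten fall between +2.3 kcal/mol and +3.4 kcal/mol; this step, one of those counted, lies under that span. Given a further step of the class, the class's rule gives its reaction energy at B3LYP-D3(BJ)/def2-TZVP as the one at B3LYP-D3(BJ)/def2-SVP plus 2.8 kcal/mol, allowing 0.6 kcal/mol (how far the span above reaches from its median); what the margin covers is the shift's spread among the counted steps, not the error of either level. This step by the rule: -40.1 kcal/mol plus 2.8 kcal/mol comes to -37.3 kcal/mol; the value computed at B3LYP-D3(BJ)/def2-TZVP is -37.9 kcal/mol, 0.6 kcal/mol away, inside the margin; since the margin is the span's longer side, a step beyond the end nearer the median can still lie inside it.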